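`O[C:7](O)=[O:1].C/[CH:9]=[C:8](/C)N`

The bonds to be made and broken run between C7, O1, C8 and C9 in this reaction: `O[C:7](O)=[O:1].C/[CH:9]=[C:8](/C)N>>C[C@H:9]1[O:1][C:7](O)(O)[C@@:8]1(C)N`. The class of this step gathers steps that start from two molecules, drawn from a public data set and recomputed alike, in each of which, as here, a carbon-carbon bond forms, a carbon-oxygen bond forms, a carbon-carbon double bond becomes a single bond and a carbon-oxygen double bond becomes a single bond. Membership goes by the changing bonds and by which of them share an atom, not by what else the molecules bear; the largest member has 10 non-hydrogen atoms.

What are the two molecules? One is carbonic acid. Its carbon, C7, is doubly bonded to O1 and carries two hydroxyl groups. The other is an enamine, with C8 and C9 joined by the carbon-carbon double bond. C8 carries a methyl group and an amino group, and C9 carries a methyl group and one hydrogen.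

Which atom meets which? The carbon with the amino group, C8, meets the acid's carbon, C7, and C8-C7 forms. The carbon with the hydrogen, C9, meets the doubly bonded oxygen, O1, and C9-O1 forms. In the same step C8-C9 drops to a single bond and C7-O1 drops to a single bond. At the saddle point the reacting atoms form a ring of four atoms.

What is new in the product? It holds an oxetane ring of four atoms, three carbons and one oxygen. C7 now bears its two hydroxyl groups on a ring carbon with single bonds only, and C8 and C9 are drawn as stereocentres.

Counted from the separated molecules: electronic energies, gas phase, geometries from B3LYP-D3(BJ)/def2-SVP throughout.

From M06-2X/def2-TZVP to ωB97M-V/def2-TZVP this step's barrier goes from 65.0 kcal/mol to 62.8 kcal/mol: by -2.2 kcal/mol. That move has a median of -1.5 kcal/mol in its class (193 steps computed alike) and runs from -2.3 kcal/mol to -0.9 kcal/mol in eight of ten: this step lies inside that span. Take the barrier at M06-2X/def2-TZVP of a next step computed alike and add the median of its class; the barrier at ωB97M-V/def2-TZVP should lie within 0.8 kcal/mol of that: of the steps counted, eight of ten or more bear that out. Taken as it is, this step's barrier at M06-2X/def2-TZVP misses the one at ωB97M-V/def2-TZVP by 2.2 kcal/mol; the class's median added gives a sum of 63.5 kcal/mol, 0.7 kcal/mol away: within the allowance. This step is one of the 193 steps counted.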